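Question: how high is the barrier of the step `C[C:7]1=[C:3](Cc2ccccc2)[CH2:4]S[CH2:5]1>>C[c:7]1[c:3](Cc2ccccc2)[cH:4]s[cH:5]1.[H][H]` at each level of theory applied to it, and how large is the shift from level to level?

In the reactant `C[C:7]1=[C:3](Cc2ccccc2)[CH2:4]S[CH2:5]1`, C5 and C4 are the two methylene carbons of the ring, and the ring sulfur stands between them. C5 is bonded to C7, which carries the methyl group. C4 is bonded to C3, which carries the benzyl group. C3 and C7 are joined by the double bond of this ring of five atoms. H5 sits on C5 and H4 on C4, and each of these two carbons keeps one other hydrogen in the product `C[c:7]1[cH:5]s[cH:4][c:3]1Cc1ccccc1`. The C5-H5 and H4-C4 bonds break and the H4-H5 bond forms, giving `[H][H]`. In the ring, C4-C3 rises to a double bond, C7-C5 rises to a double bond, and C3-C7 drops to a single bond. The step drawn here, read from left to right, is a loss of dihydrogen from a five-membered ring (a 1,4-elimination across the ring).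

The saddle point of this step and the minima on both sides were optimised at B3LYP-D3(BJ)/def2-SVP, and each other level below is a single point on those geometries. How high is the barrier at the level of the geometries? How large is the reaction energy there? What does the dispersion term do to the barrier? What shift comes with a second basis set, and what shift with the two remaining levels?

The setting, unless another is named: electronic energy, B3LYP-D3(BJ)/def2-SVP, the gas phase, with a barrier measured from the reactant at its lowest located minimum. In the calculation, the saddle point carries a barrier that comes to 60.3 kcal/mol in electronic energy above the reactant at its lowest located minimum at B3LYP-D3(BJ)/def2-SVP in the gas phase. The step as a whole carries a reaction energy of 15.9 kcal/mol in electronic energy between the separate, relaxed molecules of the two sides at B3LYP-D3(BJ)/def2-SVP in the gas phase.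

Next comes a barrier that comes to 63.8 kcal/mol in electronic energy above the reactant at its lowest located minimum at B3LYP/def2-SVP//B3LYP-D3(BJ)/def2-SVP in the gas phase. Beside it stands a reaction energy of 15.0 kcal/mol in electronic energy between the separate, relaxed molecules of the two sides at B3LYP/def2-SVP//B3LYP-D3(BJ)/def2-SVP in the gas phase. As for the dispersion term, at B3LYP-D3(BJ)/def2-SVP, in electronic energy, the D3(BJ) dispersion term lowers the barrier, counted from the reactant at its lowest located minimum, by 3.5 kcal/mol.

A second basis set then yields a barrier that comes to 64.4 kcal/mol in electronic energy above the reactant at its lowest located minimum at B3LYP-D3(BJ)/6-31G(d)//B3LYP-D3(BJ)/def2-SVP in the gas phase. On those geometries, the whole step carries a reaction energy of 18.2 kcal/mol in electronic energy between the separate, relaxed molecules of the two sides at B3LYP-D3(BJ)/6-31G(d)//B3LYP-D3(BJ)/def2-SVP in the gas phase. Set against B3LYP-D3(BJ)/def2-SVP, B3LYP-D3(BJ)/6-31G(d)//B3LYP-D3(BJ)/def2-SVP raises the barrier, counted from the reactant at its lowest located minimum, by 4.1 kcal/mol; both barriers are in electronic energy in the gas phase.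

Two single points remain. One of them yields a barrier that comes to 67.5 kcal/mol in electronic energy above the reactant at its lowest located minimum at M06-2X/6-31G(d)//B3LYP-D3(BJ)/def2-SVP in the gas phase. Its figure for the whole step is a reaction energy of 19.7 kcal/mol in electronic energy between the separate, relaxed molecules of the two sides at M06-2X/6-31G(d)//B3LYP-D3(BJ)/def2-SVP in the gas phase. Set against B3LYP-D3(BJ)/def2-SVP, M06-2X/6-31G(d)//B3LYP-D3(BJ)/def2-SVP raises the barrier, counted from the reactant at its lowest located minimum, by 7.2 kcal/mol; both barriers are in electronic energy in the gas phase.

The other yields a barrier that comes to 65.6 kcal/mol in electronic energy above the reactant at its lowest located minimum at M06-2X/6-311+G(d,p)//B3LYP-D3(BJ)/def2-SVP in the gas phase. Its figure for the whole step is a reaction energy of 17.3 kcal/mol in electronic energy between the separate, relaxed molecules of the two sides at M06-2X/6-311+G(d,p)//B3LYP-D3(BJ)/def2-SVP in the gas phase. Set against B3LYP-D3(BJ)/def2-SVP, M06-2X/6-311+G(d,p)//B3LYP-D3(BJ)/def2-SVP raises the barrier, counted from the reactant at its lowest located minimum, by 5.3 kcal/mol; both barriers are in electronic energy in the gas phase.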